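Question: in `CS[C:10]1=[CH:4][C@:7]2(Cl)[C:3](=O)[O:8][C@H:6]1[CH:11]=[CH:5]2>>O=[C:3]=[O:8].CS[c:10]1[cH:6][cH:11][cH:5][c:7](Cl)[cH:4]1`, which bonds have to be broken and made, and what stands on each side of the step?

As drawn, from left to right, this step is a retro-Diels-Alder loss of carbon dioxide from the bicyclic adduct of a 2-pyrone and an alkyne.

Answer: the bonds to break are C7-C3 and C6-O8, and no bond forms between atoms that were unbonded in the reactant. These two bonds are the outer bonds of an ester bridge that links C7 to C6, in which C3 carries the carbonyl oxygen and is bonded to O8. On the left stands one molecule, the adduct. Its carbon ring has six atoms, C4, C5, C6, C7, C10 and C11, with C4-C10 and C5-C11 drawn as double bonds. On the right stand two molecules. Carbon dioxide holds C3, O8 and the carbonyl oxygen, and C3-O8 rises to a double bond. The other product is a benzene ring made of the same six carbons. C7-C5, C7-C4, C11-C6 and C6-C10 gain double-bond character in that ring, and C5-C11 and C4-C10, drawn double in the adduct, become bonds of the benzene ring. In the adduct, C7 bears the chlorine, C6 a hydrogen, and C10, next to C6, the methylthio group. C4 lies between C7 and C10, which places chlorine and the methylthio group meta to each other on the benzene ring.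

Electronic energies in the gas phase are used throughout; both levels are run on one set of geometries, from B3LYP-D3(BJ)/def2-SVP; by reaction energy is meant the difference between the separate, relaxed molecules of the two sides. This step's reaction energy reads -48.4 kcal/mol at M06-2X/def2-TZVP and -45.5 kcal/mol at ωB97M-V/def2-TZVP: the reaction energy shifts by +2.9 kcal/mol. For this class (367 counted steps), the same change of level shifts the reaction energy by +2.7 kcal/mol in the median, by +2.4 kcal/mol to +3.2 kcal/mol in eight of ten; this step is among those counted and lies inside that span. Given a further step of the class, add 2.7 kcal/mol to the value at M06-2X/def2-TZVP, and the result estimates that step's reaction energy at ωB97M-V/def2-TZVP; 0.5 kcal/mol is the margin, as far as that span reaches from the median; what the margin covers is the shift's spread among the counted steps, not the error of either level. Applied to this step, the rule turns -48.4 kcal/mol into -45.7 kcal/mol (plus 2.7 kcal/mol); the value computed at ωB97M-V/def2-TZVP is -45.5 kcal/mol; the two values lie 0.2 kcal/mol apart, inside the margin.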